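`[H]/N=[C:1]1\[O:6][CH:3]=CC[N:7]1C`

Three bonds carry this step. N7-C3 forms, while C3-O6 breaks and N7-C1 breaks. The starting compound `[H]/N=C1\OC=CCN1C`, with labels `[H]/N=[C:1]1\[O:6][CH:3]=CC[N:7]1C`, is a six-membered ring in which C1 is bonded to the ring oxygen O6, to the ring nitrogen N7 and, outside the ring, to an imine nitrogen by a double bond. O6 is in turn bonded to the vinylic carbon C3, and N7 bears a methyl group and a ring methylene. When the C1 and O6 atoms leave the ring as `N=[C:1]=[O:6]`, C1-O6 rises to a double bond as drawn. What remains of the ring closes between N7 and C3 into `C[N:7]1[CH:3]=CC1`, a four-membered ring that keeps its carbon-carbon double bond next to C3.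

At the saddle point the reacting atoms C1, O6, C3 and N7 form a ring of four atoms. The saddle point and the minima on both sides of it were optimised at B3LYP-D3(BJ)/def2-SVP in the gas phase; every other level discussed below is a single-point evaluation on those structures.

Two questions are then open for this case. How high is the barrier for exchanging these bonds within one step? And by how much does the answer depend on the level at which the energy is evaluated? A convention has to be fixed at this point: unless something else is named, an energy here is an electronic energy at B3LYP-D3(BJ)/def2-SVP in the gas phase, and a barrier is counted from the minimum at the reactant end of the path.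

The shifts are taken before the absolute values. The dispersion term is considered at the outset: at B3LYP-D3(BJ)/def2-SVP, in electronic energy, the D3(BJ) dispersion term moves the barrier, counted from the minimum at the reactant end of the path, by 0.6 kcal/mol, which counts as about the same. For the next level, in electronic energy in the gas phase, the change from B3LYP-D3(BJ)/def2-SVP to M06-2X/def2-TZVP//B3LYP-D3(BJ)/def2-SVP raises the barrier, counted from the minimum at the reactant end of the path, by 2.0 kcal/mol. For the remaining level, in electronic energy in the gas phase, the change from B3LYP-D3(BJ)/def2-SVP to ωB97M-V/def2-TZVP//B3LYP-D3(BJ)/def2-SVP lowers the barrier, counted from the minimum at the reactant end of the path, by 2.0 kcal/mol.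

The barriers themselves can now be placed in the same order of levels. As computed, keeping the structures of the saddle point and of the minima on both sides as B3LYP-D3(BJ)/def2-SVP gave them, the barrier in electronic energy above the minimum at the reactant end of the path in the gas phase is 79.9 kcal/mol at B3LYP-D3(BJ)/def2-SVP, 80.5 kcal/mol at B3LYP/def2-SVP, 82.0 kcal/mol at M06-2X/def2-TZVP and 77.9 kcal/mol at ωB97M-V/def2-TZVP.

What is shown by these values concerns this saddle point and these four levels only; none of them is singled out here as a reference. The reaction energy is a separate matter and is treated in the same sequence. The geometry's own level yields a reaction energy in electronic energy between the minima at the two ends of the path at B3LYP-D3(BJ)/def2-SVP in the gas phase that comes to 31.6 kcal/mol. With the dispersion term left out one obtains a reaction energy in electronic energy between the minima at the two ends of the path at B3LYP/def2-SVP//B3LYP-D3(BJ)/def2-SVP in the gas phase that comes to 29.8 kcal/mol. The third evaluation returns a reaction energy in electronic energy between the minima at the two ends of the path at M06-2X/def2-TZVP//B3LYP-D3(BJ)/def2-SVP in the gas phase that comes to 30.8 kcal/mol. The series of four closes with a reaction energy in electronic energy between the minima at the two ends of the path at ωB97M-V/def2-TZVP//B3LYP-D3(BJ)/def2-SVP in the gas phase that comes to 29.0 kcal/mol.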